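`C1C[C@H:9]([CH:1]2CC2)[O:5]1`

Look at what sits on C9 and next to it in this drawing: `C1C[C@H:9]([CH:1]2CC2)[O:5]1>>C1C[C-:9]=[O+:5]1.C1C[CH2:1]1`. On the left stands one molecule, the oxetane `C1C[C@H:9]([CH:1]2CC2)[O:5]1`, a four-membered ring of O5, C9 and two methylene groups. C9 is a ring carbon bonded to O5, and it bears H9 and a cyclopropyl group. What is C1, then? It is the carbon of that cyclopropyl group that is joined to C9, and it carries its own hydrogen and two methylene neighbours in a three-membered ring. C9 bears four different groups, and the drawing gives it a defined configuration. What is called its class here: steps of two public data sets, computed anew, whose bonds form, break and change in order between the same elements and in the same pattern as this one's.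

Now, which bonds change? Compare the two sides and you can read them off. Two bonds break, both at C9: C9-H9 and C1-C9, the single bond that ties the cyclopropyl group to the oxetane. One bond forms: C1-H9. Where does H9 end up, then? On C1, and that carbon now bears two hydrogens, which gives you the free cyclopropane `C1C[CH2:1]1`, its three-membered ring intact. What remains of the oxetane is `[C-:9]1=[O+:5]CC1`, still a four-membered ring with both methylene groups in place. C9-O5 rises to a double bond there, C9 bears neither hydrogen nor substituent, and the drawing puts a formal negative charge on C9 and a formal positive charge on O5. One molecule has become two. And at the saddle point? There C1, C9 and H9, three of the four named atoms, form a ring, and the C9-O5 bond lies outside it.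

Geometries from B3LYP-D3(BJ)/def2-SVP; on them electronic energies in the gas phase, barriers from the minimum at the reactant end of the path. 86.1 kcal/mol at B3LYP/def2-SVP, 86.2 kcal/mol at B3LYP-D3(BJ)/def2-SVP: this step's barrier moves by +0.1 kcal/mol between the two. Of its class 223 steps are computed alike: for them that move has a median of -0.3 kcal/mol, and eight of ten lie between -0.6 kcal/mol and +0.2 kcal/mol: this step lies inside that span. The class's median move, -0.3 kcal/mol, is small: what counts on a next step of this class computed alike is the allowance: the barrier at B3LYP/def2-SVP with the median added came within 0.5 kcal/mol of the barrier at B3LYP-D3(BJ)/def2-SVP in eight of ten or more of these steps. For this step too the sum came within the allowance: 85.8 kcal/mol, 0.4 kcal/mol from its barrier at B3LYP-D3(BJ)/def2-SVP; taken as it is, the barrier at B3LYP/def2-SVP misses that at B3LYP-D3(BJ)/def2-SVP by 0.1 kcal/mol; this step is itself among the 223 steps counted.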